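`COC(=O)c1ccc(-c2cc[n:2][c:1]([N:4]=[N+:5]=[N-:8])c2)cc1`

A: The azide group sits on C1 of a pyridine ring, and the ring nitrogen N2 stands directly beside C1, in `COC(=O)c1ccc(-c2cc[n:2][c:1]([N:4]=[N+:5]=[N-:8])c2)cc1>>COC(=O)c1ccc(-c2cc[n:2]3[c:1](c2)[n:4][n:5][n:8]3)cc1`.

B: What else hangs on that ring?

A: One substituent, a benzene ring joined at the carbon para to N2. That benzene ring carries a methyl ester group at its own para position. A single ring carbon with its hydrogen stands between C1 and the junction of the two rings, so neither the benzene ring nor the ester group is bonded to C1 or N2.

B: Walk me along the azide group. Which nitrogen is which?

A: N4 is bonded to C1, N5 is the middle atom, and N8 is the free end. As drawn, N5 bears a formal plus charge and N8 a formal minus charge.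

B: And the right-hand side?

A: There N8 is bonded to N2. The chain of three nitrogens has become part of a ring with C1 and N2.

B: How large is that new ring?

A: The product as drawn has a five-membered ring of four nitrogens and one carbon, fused to the six-membered ring. C1 and N2 are the two atoms shared by both rings.

B: Does anything leave?

A: Nothing does. Reactant and product are isomers, and the product as drawn has no formal charges.

B: So there is one new bond, N2-N8, and the chain stays whole?

A: Yes. N4, N5 and N8 stay linked, and N2 starts with two bonded neighbours and ends with three.

B: How high is the barrier for that ring closure?

A: Energies are electronic, at B3LYP-D3(BJ)/def2-SVP; the barrier is counted from the minimum at the reactant end of the path; each number in a solvent rests on single points at the gas-phase geometries and is set against the gas phase; 0.5 kcal/mol or less counts as about the same.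

A: In the calculation the ring closure has a barrier of 20.7 kcal/mol in the gas phase.

B: The ester group is drawn unchanged on both sides.

A: In acetonitrile the conductor-like model lowers the barrier by 1.4 kcal/mol and SMD lowers it by 2.2 kcal/mol.

B: In toluene the conductor-like model lowers the barrier by 0.7 kcal/mol and SMD lowers it by 1.4 kcal/mol.

A: Acetonitrile leaves the barrier 0.7 kcal/mol below where toluene leaves it, both in the conductor-like model.

B: The charges are IAO charges.

A: The labelled atoms are the ring nitrogen N2, the ring carbon C1 and the azide nitrogens N4, N5 and N8: N2-N8 forms, C1-N4 gains double-bond character, and N5-N8 drops in bond order.

B: At the transition state the labelled atoms bear 0.38 e less charge, signs aside, than at the reactant end of the path. In every 100 steps computed alike whose labelled atoms bear over 0.10 e less charge, signs aside, at the transition state, acetonitrile in the conductor-like model lowers the barrier in 31, raises it in 33 and leaves it about the same in 36: this step belongs to the 31 with the lower barrier; in SMD acetonitrile lowers this step's barrier.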